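`O=C(c1nc2n(C[CH2:4][N:7]([CH2:2]2)[C:6]([c:1]2[n:3](ccc2)C)=[O:5])c1)NO`

The molecule consists of a pyrrole ring and a fused bicycle, joined through a carbonyl group. The pyrrole carries a methyl group on its nitrogen, N3, and the carbonyl carbon C6 on the neighbouring ring carbon C1. The bicycle is an imidazole ring fused along a carbon-nitrogen edge to a six-membered ring that holds N7, and the imidazole bears a hydroxamic acid group.

`O=C(c1nc2n(C[CH2:4][N:7]([CH2:2]2)[C:6]([c:1]2[n:3](ccc2)C)=[O:5])c1)NO`

In the six-membered ring, N7 is bonded to C2, a methylene group attached to an imidazole carbon, and to C4, a methylene group of the bridge that runs to an imidazole nitrogen. The moving part is C6-N7, the link between the carbonyl carbon and the ring nitrogen. What happens here is a rotation about the bond from carbon to nitrogen in a tertiary amide. The atoms keep every bond along the path, and start and end share one drawing. Behind the energies and geometries stands the neural network potential OrbMol v2.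

The forecaster reasoned from the drawing alone. The forecaster took the partial double bond of C6-N7 to arise from donation by the N7 lone pair into the carbonyl, donation that rotation had to break, and judged the cost to be lower than in a simple dialkyl amide. The electron-rich pyrrole already fed the carbonyl, the gas phase offered no polar surroundings to support the charge-separated amide, and the electron-poor imidazole attached through C2 weakened the donating power of N7 a little further. The methyl group on N3 was seen to crowd the amide and push the pyrrole partly out of the carbonyl plane, which left the pyrrole effect only partial. Because N7 sat in a six-membered ring, C2 and C4 were thought to move together as a compact, tied-back pair. At the saddle, the forecaster pictured N7 turning pyramidal with its lone pair roughly in the carbonyl plane, letting the pyrrole conjugate more fully and partly repay the lost amide resonance. The forecast therefore settled on a barrier below the usual amide value and an axis stretched to a near single-bond length.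

The energies come first. The scale is gas-phase electronic energy, from the starting form. The path crosses a 9.0 kcal/mol barrier. The path was followed from one initial conformer. The end lies at 0.3 kcal/mol against the start, which counts as level. Just one of the two paths over the top was calculated. The geometry then follows the atoms around N7. C2 and C4 trade places: C2 is on the side of O5 in the starting form, C4 in the final form. At the top of the barrier the dihedral angle O5-C6-N7-C4 comes to 61°; it is about 150° in the starting form and about 10° in the final form. The dihedral angle O5-C6-N7-C2 moves from about -5° in the starting form to -60° at the top of the barrier and to about -160° in the final form. At the top of the barrier C2 and C4 straddle the carbonyl plane and lean toward O5. The angle sum at N7 moves from 355° through about 330° at the top of the barrier to 359°. The bonds at C6 complete the picture. C6-N7 is 1.38 Å in the starting form, 1.45 Å at the top of the barrier and 1.37 Å in the final form. C6-O5 is 1.22 Å in the starting form, 1.21 Å at the top of the barrier and 1.22 Å in the final form. At the top of the barrier C6-C1 reads 1.45 Å; it is 1.47 Å in the starting form and 1.48 Å in the final form. C1-C6 turns as well on the way. The tilt about C1-C6, counted from flat, reads about 0° at the top of the barrier, against about 30° in the starting form and about 30° in the final form. The potential was trained to match ωB97M-V with def2-TZVPD. The forecast can now be set beside these values. The forecast of 1.45 Å for the axis at the saddle point met the computed value. On the barrier the forecaster named 13.5 kcal/mol, which is 4.5 kcal/mol too high.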